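What happens to the bonds in this rearrangement, and how far is its barrier corrected? The bonds of `C[C:8](C)([O:2]O)[C:9](N)=[O:1]>>C[C:8]1(C)[O:1][C@:9]1(N)[O:2]O` change in a ring of four reacting atoms at the saddle point: C8, O2, C9 and O1. A class here gathers steps in which the same bonds change; in this step two carbon-oxygen bonds form, a carbon-oxygen bond breaks and a carbon-oxygen double bond becomes a single bond; its fellow members are steps that start from one molecule, from two public data sets, recomputed here. The class takes in which changing bonds share an atom and leaves out all else in a structure; in size the members go up to 10 non-hydrogen atoms. The reactant `C[C:8](C)([O:2]O)[C:9](N)=[O:1]` is an open-chain primary amide, neutral as drawn. Its carbonyl carbon C9 bears the amino group, is double-bonded to O1 and is joined to C8. C8 bears two methyl groups and, through O2, a hydroperoxy group whose second oxygen carries the hydrogen. C8-O2 breaks, which takes the hydroperoxy group off C8. C9-O2 forms, which places that group on the former carbonyl carbon. C8-O1 forms, and C9-O1 drops to a single bond. The product `C[C:8]1(C)[O:1][C@:9]1(N)[O:2]O`, also neutral as drawn, has a new three-membered ring, an epoxide of C8, C9 and O1, with the two methyl groups on C8 and the amino and hydroperoxy groups on C9. C9 now carries four different substituents and is drawn with a defined configuration. B3LYP-D3(BJ)/def2-SVP, gas phase, for energies, geometries and harmonic frequencies alike; in this class one molecule passes through the saddle point, and both barriers count from the minimum at the reactant end of the path. The zero-point energy is the vibrational energy left at absolute zero; the saddle point's share less the starting point's is added to the electronic barrier. This step's barrier: 69.2 kcal/mol in electronic energy, 66.3 kcal/mol with zero-point energy; the correction is -2.9 kcal/mol. The class is counted over 65 steps: their median correction is -1.8 kcal/mol, and four in five of them fall between -3.2 kcal/mol and -1.1 kcal/mol; the step told here lies inside that range. Taking 1.8 kcal/mol off the electronic barrier of each of these steps gave the one with zero-point energy to within 1.4 kcal/mol in at least four cases in five: the margin to keep. Here: 69.2 kcal/mol less 1.8 kcal/mol leaves 67.4 kcal/mol, against 66.3 kcal/mol computed: 1.1 kcal/mol apart, inside the margin.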